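`CC(C)(C)[C:1](/[CH:5]=[CH:6]\[CH:2]=[CH2:3])=[C:7]=O`

A tert-butyl group sits on C1, the ketene carbon that also carries the unsaturated chain. C7 next to it bears the oxygen, and C3 at the open end of the chain is a methylene carbon with two hydrogens. C5, C6 and C2 each carry one hydrogen. The step as drawn is `CC(C)(C)[C:1](/[CH:5]=[CH:6]\[CH:2]=[CH2:3])=[C:7]=O>>CC(C)(C)[C:1]1=[CH:5][CH:6]=[CH:2][CH2:3][C:7]1=O`. As drawn, from left to right, this step is a six-electron ring closure of a dienylketene to a cyclohexa-2,4-dienone. C7-C3 forms, and this new bond closes a ring of six atoms; no bond breaks. C7-C1, C5-C6 and C2-C3 each drop to a single bond, while C1-C5 and C6-C2 each rise to a double bond. How close are C7 and C3 at the transition state, how far has each bond moved, and what happens to the charges on the two atoms that join?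

The optimised saddle point, with a single imaginary frequency of 481i cm-1, has C7-C3 measuring 2.22 Å at the transition state, against C7-C3 measuring 1.53 Å at the product end of the path. Bond orders are Wiberg bond orders in the IAO basis and charges are IAO charges, at B3LYP-D3(BJ)/def2-SVP. The new bond stands at a C7-C3 bond order of 0.29 at the transition state. C7-C3 has covered 28% of the way to its product bond order. Among the three bonds bound for single-bond status, the calculation finds a C7-C1 bond order of 1.44, a C5-C6 bond order of 1.56 and a C2-C3 bond order of 1.60. The two bonds bound for double-bond status show a C1-C5 bond order of 1.26 and a C6-C2 bond order of 1.27. Along the path the bonds change in one stage, and the transition state is early. At the ketene end of the forming bond, the atom carries 0.43 e on C7 at the reactant end of the path and 0.38 e on C7 at the transition state. The methylene end carries -0.29 e on C3 at the reactant end of the path and -0.32 e on C3 at the transition state.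

How high is the barrier, and where does the step end? For the energies, barriers are counted from the minimum at the reactant end of the path; unless something else is named they are given in electronic energy, in the gas phase, at ωB97M-V/def2-TZVP//B3LYP-D3(BJ)/def2-SVP. The climb comes out as a barrier in electronic energy above the minimum at the reactant end of the path at ωB97M-V/def2-TZVP//B3LYP-D3(BJ)/def2-SVP in the gas phase that comes to 11.6 kcal/mol. The step ends with a reaction energy in electronic energy between the minima at the two ends of the path at ωB97M-V/def2-TZVP//B3LYP-D3(BJ)/def2-SVP in the gas phase that comes to -31.4 kcal/mol.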